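The bonds to be made and broken are named by the atom labels of `C[N:8]=[C:9]=NC1CCC1.[O:2]=[CH:4][OH:1]>>C[NH:8]/[C:9](=N/C1CCC1)[O:2][CH:4]=[O:1]`. As drawn, from left to right, this step is an addition of a carboxylic acid to a carbodiimide over a ring of six, giving the O-acylisourea. The left side holds two neutral molecules. One is the carbodiimide, with C9 as its central carbon, a methyl group on N8 and a cyclobutyl group on the other nitrogen. The other is formic acid, `[O:2]=[CH:4][OH:1]`, in which C4 bears a hydrogen, O2 is the carbonyl oxygen, and O1 is the hydroxyl oxygen that carries H1. The right side holds a single neutral molecule, the O-acylisourea `C[NH:8]/[C:9](=N/C1CCC1)[O:2][CH:4]=[O:1]`. Two bonds are new on that side. C9-O2 forms between the central carbon of the carbodiimide and the carbonyl oxygen of the acid, and N8-H1 forms between the methyl-bearing nitrogen and the hydroxyl hydrogen of the acid. One bond is gone: O1-H1 breaks. In the drawing, N8-C9 drops to a single bond, O2-C4 drops to a single bond, and C4-O1 rises to a double bond. The two oxygens of the acid thereby exchange roles: O2 is the ester oxygen of the product, bridging C4 and C9, and O1 is the carbonyl oxygen of its formyl group. N8 is an amine nitrogen in the product, with the former H1 and the methyl group on it. Energies, geometries and harmonic frequencies alike come from B3LYP-D3(BJ)/def2-SVP, gas phase; in this class two molecules become one; each reaction energy is the difference between the separate, relaxed molecules of the two sides: what the product side has, less what the reactant side has; 298.15 K, every species an ideal gas at 1 atm; the entropy term means minus the temperature times the entropy of the product side less that of the reactant side, so lost entropy shows as a plus. This step's reaction energy: -20.6 kcal/mol in electronic energy, -5.8 kcal/mol in free energy; the correction is +14.8 kcal/mol. By itself the entropy term is +12.8 kcal/mol: of two molecules' translation and rotation only one molecule's is left in the product; the rest of the correction, +2.0 kcal/mol, is zero-point energy and thermal enthalpy. Taking every class together, over 30,148 computed steps in which two molecules become one, none larger than 28 non-hydrogen atoms, the corrections have their median at +18.1 kcal/mol; +16.0 kcal/mol to +19.8 kcal/mol holds four in five; for a step whose class is not counted, that gives the rule by the count of molecules: electronic reaction energy plus 18.1 kcal/mol, margin 2.1 kcal/mol. That margin comes from the classes counted, most of them cycloadditions, and does not hold for every class: many steps that join two molecules add only about 15 kcal/mol. Among 71 counted steps of this class the median correction is +15.3 kcal/mol; +14.6 kcal/mol to +16.4 kcal/mol holds four in five; this step lies inside that range. Knowing the class sharpens the estimate: add 15.3 kcal/mol to the electronic reaction energy of a further step to reach the one in free energy, margin 1.1 kcal/mol, that range's farthest reach from its median, which covers at least four in five of the counted steps; a margin here is on the correction alone, not on the reaction energy's own accuracy. For this step the count of molecules alone leads to -2.5 kcal/mol, the calculation to -5.8 kcal/mol: a gap of 3.3 kcal/mol, outside the count's margin of 2.1 kcal/mol. By the class's rule the estimate is -20.6 kcal/mol plus 15.3 kcal/mol, or -5.3 kcal/mol: a gap of 0.5 kcal/mol to the computed -5.8 kcal/mol, inside that rule's margin of 1.1 kcal/mol; here the class's rule comes nearer.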